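`COC[C@H:5]([CH:1]=[CH2:7])[O:2][C:9](C)=[CH2:8]`

The ring of atoms in which the bonds change has six members, C5, C1, C7, C8, C9 and O2, in this reaction: `COC[C@H:5]([CH:1]=[CH2:7])[O:2][C:9](C)=[CH2:8]>>COC/[CH:5]=[CH:1]/[CH2:7][CH2:8][C:9](C)=[O:2]`. The starting material is an ether whose oxygen, O2, links two carbon fragments. On one side O2 is bonded to C5, a stereogenic carbon that carries a hydrogen, a methoxymethyl group and a vinyl group made up of C1 and its methylene end C7. On the other side O2 is bonded to C9, which carries a methyl group and a double bond to the methylene carbon C8. The two methylene ends, C7 and C8, start out unbonded. In the rearrangement C8-C7 forms as a new carbon-carbon bond and O2-C5 breaks. C1-C7 drops to a single bond and C5-C1 rises to a double bond, while C8-C9 drops to a single bond and C9-O2 rises to a double bond. The product is an open-chain ketone: C9 now bears the carbonyl oxygen O2, C7 and C8 are linked methylene carbons, and C5 and C1 each bear one hydrogen on a new double bond drawn trans.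

A card (the numbers of one class's reactions, counted together) of this reaction's class rests on 31 reactions that we have computed ourselves; each is, as drawn, a Claisen-type [3,3]-sigmatropic rearrangement of an allyl vinyl or allyl aryl ether, sulfide or amine; these reactions all start from a 2,4-disubstituted allyl vinyl ether with a methyl group on the oxygen-bearing vinyl carbon; the card takes, of each reaction, the path that passes through a boat-shaped saddle point and forms the new stereogenic double bond in the (E) form. The card's reactions differ from one another in the group on the oxygen-bearing allyl carbon; in all else that is drawn they are alike. Electronic energies throughout, at ωB97M-V/def2-TZVP//B3LYP-D3(BJ)/def2-SVP in the gas phase; barriers are measured from the minimum at the reactant end of the path. On the card the middle eight tenths of the barriers run from 27.0 kcal/mol to 34.2 kcal/mol, around a median of 30.1 kcal/mol. The card's test on itself: each member is left out in turn and given the median of the others; the mean absolute error is 3.1 kcal/mol, and 13% of the estimates lie within two kcal/mol. This reaction's own estimate, made without it, is 29.8 kcal/mol. Computed for this reaction itself, the barrier is 33.5 kcal/mol. Of the card's barriers eight in ten fill a range, and this one lies inside it. 3.7 kcal/mol too low: so the estimate came out, a miss larger than the card's mean error of 3.1 kcal/mol. At the saddle point, C8-C7: between 2.44 Å and 2.60 Å in eight of ten of the card's reactions, 2.52 Å by the card's estimate, 2.43 Å in the calculation; O2-C5: between 1.95 Å and 2.00 Å in eight of ten of the card's reactions, 1.98 Å by the card's estimate, 1.95 Å in the calculation.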